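Here is the step, `c1cc(C(=O)C)ccc1OCCCCN1CC[N:9](CC1)[C@@H]1CCCO1.[CH3:1][Br:3]>>C(CCOc1ccc(cc1)C(C)=O)CN1CC[N+:9]([CH3:1])(CC1)[C@H]1OCCC1.[Br-:3]`: how high is its barrier, and what does its transition state look like?

Let us begin with what the drawing gives. N9 is a neutral ring nitrogen of the substrate, bonded to three carbons: two in its own ring and one in a tetrahydrofuran ring. That third carbon also bears the oxygen of the tetrahydrofuran ring. C1, in the bromomethane, carries three hydrogens and Br3. The aryl ketone and its ether oxygen hang on a four-carbon chain from the other ring nitrogen. Across the arrow, N9-C1 forms and C1-Br3 breaks. N9 carries a positive charge in the product, and Br3 is a bromide anion.

In kind, the step is an SN2 attack on an alkyl halide by a tertiary amine.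

From the structures alone, the forecaster reasoned that two neutral molecules must separate charge unaided, and that this should raise the barrier above that of an ionic substitution. It thought the branched carbon next to N9 should obstruct the approach of the methyl group. It reasoned that the neighbouring oxygen should draw electron density away and weaken N9 as a nucleophile. It also expected the large, polarisable molecule and the good leaving group to offset part of this. For the transition state, the forecaster expected the weakened nucleophile to keep the forming bond slightly long, and it reasoned that the need for charge to develop should keep the bromine well separated.

Now the calculated structures. For scale, the two sides of the step show C1-Br3 at 1.94 Å at the path's reactant end and an N9-C1 distance of 1.49 Å at the product end. The saddle point has an N9-C1 distance of 2.01 Å and C1-Br3 at 2.42 Å at the transition state. The guess of 2.02 Å for N9-C1 came out 0.01 Å too long. On the leaving bond, the forecast of 2.45 Å for C1-Br3 ended up 0.03 Å too long.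

Bond orders (Wiberg) and charges are from GFN2-xTB. The two changing bonds appear as N9-C1 with a bond order of 0.33 at the transition state and C1-Br3 with a bond order of 0.61. Which partner gives electrons? The substrate has given up charge at the transition state, and the bromomethane has taken up charge at the transition state.

What remains is the height of the hurdle. The neural network potential OrbMol v2 provided the coordinates and energies. Barriers start from the two partners' complex, as gas-phase electronic energy, unless noted. The step faces a barrier of 24.5 kcal/mol. The blind guess of 21.0 kcal/mol for the barrier was 3.5 kcal/mol too low. The path started from a single initial conformer. The potential imitates ωB97M-V in def2-TZVPD.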